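`CN[N:9]([C:5](=O)O)[CH:7]=[CH2:2]`

Look with me at N9 in the drawing. It carries three groups: a carboxyl group through C5, a vinyl group through C7, and a methylamino group through its second nitrogen. C7 holds one hydrogen, and C2 is the methylene end of the vinyl group. The step as drawn runs `CN[N:9]([C:5](=O)O)[CH:7]=[CH2:2]>>CN/[N:9]=[CH:7]/[CH2:2][C:5](=O)O`.

What has to change? The carboxyl carbon C5 moves from N9 to C2, so C2-C5 is a new bond and C5-N9 breaks. C7-N9 rises to a double bond, and C2-C7 drops to a single bond. At the saddle point, the reacting atoms C2, C5, N9 and C7 form a ring of four atoms. That saddle point and the minima on both sides were optimised at B3LYP-D3(BJ)/def2-SVP in the gas phase. Every other level here is a single point on those geometries.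

So what is open? How high is the barrier at each level, and what is the reaction energy at each? What follows is electronic energy at B3LYP-D3(BJ)/def2-SVP in the gas phase wherever nothing else is named, with each barrier counted from the minimum at the reactant end of the path. The starting figure for this step is a 53.0 kcal/mol barrier in electronic energy above the minimum at the reactant end of the path at B3LYP-D3(BJ)/def2-SVP in the gas phase.

Now take the dispersion term away. What do you read then? The calculation gives a 52.7 kcal/mol barrier in electronic energy above the minimum at the reactant end of the path at B3LYP/def2-SVP//B3LYP-D3(BJ)/def2-SVP in the gas phase. Next, change both the functional and the basis set: what does M06-2X/def2-TZVP say? You get a 55.0 kcal/mol barrier in electronic energy above the minimum at the reactant end of the path at M06-2X/def2-TZVP//B3LYP-D3(BJ)/def2-SVP in the gas phase. And ωB97M-V/def2-TZVP? Here you find a 54.1 kcal/mol barrier in electronic energy above the minimum at the reactant end of the path at ωB97M-V/def2-TZVP//B3LYP-D3(BJ)/def2-SVP in the gas phase.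

Turn now to the two ends of the path, in the same order. You begin with a reaction energy of -13.1 kcal/mol in electronic energy between the minima at the two ends of the path at B3LYP-D3(BJ)/def2-SVP in the gas phase. Next stands a reaction energy of -14.0 kcal/mol in electronic energy between the minima at the two ends of the path at B3LYP/def2-SVP//B3LYP-D3(BJ)/def2-SVP in the gas phase. Then you have a reaction energy of -11.1 kcal/mol in electronic energy between the minima at the two ends of the path at M06-2X/def2-TZVP//B3LYP-D3(BJ)/def2-SVP in the gas phase. The series closes with a reaction energy of -12.2 kcal/mol in electronic energy between the minima at the two ends of the path at ωB97M-V/def2-TZVP//B3LYP-D3(BJ)/def2-SVP in the gas phase.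

What separates each barrier from the one at the geometry's own level? Take the dispersion term on its own: at B3LYP-D3(BJ)/def2-SVP, in electronic energy, the D3(BJ) dispersion term moves the barrier, counted from the minimum at the reactant end of the path, by 0.3 kcal/mol, which counts as about the same. For the next name on your list, in electronic energy in the gas phase, the change from B3LYP-D3(BJ)/def2-SVP to M06-2X/def2-TZVP//B3LYP-D3(BJ)/def2-SVP raises the barrier, counted from the minimum at the reactant end of the path, by 2.0 kcal/mol. For the final name, in electronic energy in the gas phase, the change from B3LYP-D3(BJ)/def2-SVP to ωB97M-V/def2-TZVP//B3LYP-D3(BJ)/def2-SVP raises the barrier, counted from the minimum at the reactant end of the path, by 1.1 kcal/mol.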